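Student: What does the saddle point look like when `C#[C:7][C:1](=O)[NH:3][C:6](=O)O` falls apart into `C#CC(=O)O` and `N=C=O`, and how high does it stand?

Tutor: Let me begin with a forecaster who saw only the drawn structures. The forecaster pictured C7 as partly bonded to both carbonyl carbons at once, inside a pinched four-centre arrangement. It reasoned that such a shift of a carbon group should be costly, and that the barrier should be governed by this arrangement. The forecaster argued that the linear alkynyl carbon would be a good migrating group, and that the oxygen atoms on C1 and C6 would ease the departure of nitrogen. On balance the forecaster expected these helps to keep the cost within bounds. For the geometry the forecaster expected the old bond from C1 to the alkynyl carbon to be stretched, and expected the new one to C6 to be the longer of the two, since the migrating carbon would not yet have found its place. With the nitrogen-carbon bond thought to be only partly broken, the forecaster concluded that the transition state would be central.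

Now read the structures yourself. In the labelled reactant `C#[C:7][C:1](=O)[NH:3][C:6](=O)O`, C7 is the alkyne carbon attached to the carbonyl carbon C1. N3 joins C1 to C6, and C6 carries the hydroxyl group. In the products, C7 is attached to C6 in `C#[C:7][C:6](=O)O`, while C1 and N3 stay joined in `O=[C:1]=[NH:3]`. So C6-C7 forms, C1-C7 breaks and N3-C6 breaks. The reacting atoms C1, N3, C6 and C7 form a ring of four atoms at the saddle point.

The energies are electronic energies at B3LYP-D3/TZVP in the gas phase, each side as the set optimised it, each molecule on its own: the energies and the saddle point come from the RGD1 data set, which assigned the saddle point to this reaction with a trained classifier and reports no path followed from it at a DFT level. Ours are the bond orders (Wiberg, IAO basis) and the IAO charges, at B3LYP-D3(BJ)/def2-SVP on the set's geometries.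

Take the new bond to begin with. The optimised saddle point has C6-C7 measuring 1.66 Å at the transition state. The forecast of 2.10 Å for C6-C7 came out 0.44 Å too long. Next to it comes the bond that the alkynyl carbon gives up, and the same structure shows C1-C7 measuring 1.98 Å. For this second distance: the forecast of 1.95 Å for C1-C7 came out 0.03 Å too short, which counts as a hit. The third changing bond of the ring appears with N3-C6 measuring 1.66 Å.

Lengths say one thing, bond orders another, and you should ask for both. The Wiberg analysis assigns a C6-C7 bond order of 0.70 and a C1-C7 bond order of 0.34. On how far each of these two has come: C6-C7 has made 68% of its change in bond order, and C1-C7 has made 68% of its change in bond order. The bond to nitrogen reads differently: N3-C6 has made 45% of its change in bond order. The bond that stays, between N3 and C1, comes with an N3-C1 bond order of 1.50. Pooling the ring bonds, on average the three forming and breaking bonds stand at 60% of their change in bond order. As to where the saddle point sits between the two sides, the blind forecast that the transition state would be central does not hold: the transition state is late.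

Only now the energies, which were your second question. The products come out with a reaction energy that comes to 14.8 kcal/mol. For the back reaction there is a reverse barrier of 61.4 kcal/mol above the separate products. In the forward direction the calculation finds a 76.2 kcal/mol barrier above the reactant. The blind forecast of 48.0 kcal/mol for the barrier came out 28.2 kcal/mol too low.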